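`O=c1o[cH:6][cH:3][cH:9][cH:8]1.C1CC1[CH:2]=[CH2:7]>>O=C1O[C@H:6]2[CH:3]=[CH:9][C@@H:8]1[CH2:7][C@H:2]2C1CC1`

`O=c1o[cH:6][cH:3][cH:9][cH:8]1.COB(OC)[CH:2]=[CH2:7]>>COB(OC)[C@H:2]1[C@H:6]2OC(=O)[C@H:8]([CH:9]=[CH:3]2)[CH2:7]1`

The two reactions drawn here belong to one class: read from left to right, each is a Diels-Alder reaction of a 2-pyrone with an alkene.

Between the cyclopropyl member and the dimethoxyboryl member a single thing differs: the group on C2 of the alkene. In the cyclopropyl member that group is a three-membered carbon ring, joined through one ring carbon; in the dimethoxyboryl member it is a boron atom bearing two methoxy groups, joined through boron. C2 is an atom that gains a bond, so the group that differs sits directly on a reacting atom. The other alkene carbon, C7, is a methylene end carrying no group. The partner is the same in both reactions: a pyrone, a six-membered ring of five carbons and one oxygen, whose carbonyl carbon stands next to the ring oxygen. Its four remaining carbons run C6, C3, C9, C8, with C6 bonded to the ring oxygen and C8 to the carbonyl carbon. In both reactions two bonds form, C8-C7 and C6-C2, and no bond breaks. C7-C2 drops to a single bond, as do C3-C6 and C8-C9, while C9-C3 rises to a double bond. Each product is a bicyclic lactone with C6 and C8 as bridgeheads, joined by three two-atom bridges: the oxygen and carbonyl carbon of the ester, the alkene C9-C3, and the saturated pair C7 and C2.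

Which barrier is the lower is said only for gaps over 1.0 kcal/mol; the zero of both barriers is the separated molecules; the numbers compared are electronic energies at B3LYP-D3(BJ)/def2-SVP; one set of geometries, from the gas phase, serves both media.

The cyclopropyl member comes to a barrier of 17.6 kcal/mol in the gas phase, the dimethoxyboryl member to one of 12.3 kcal/mol, a gap of 5.3 kcal/mol with the dimethoxyboryl member as the lower.

The cyclopropyl member's barrier stands at 18.3 kcal/mol and the dimethoxyboryl member's at 14.2 kcal/mol in a conductor-like polarizable continuum model of acetonitrile; between the two lies a gap of 4.1 kcal/mol, the dimethoxyboryl member being the lower.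

The change from the gas phase to the conductor-like model of acetonitrile moves the cyclopropyl member's barrier by +0.7 kcal/mol and the dimethoxyboryl member's by +1.9 kcal/mol; the dimethoxyboryl member's barrier less the cyclopropyl member's makes a gap of -5.3 kcal/mol before the change and of -4.1 kcal/mol after, a move of 1.2 kcal/mol.

Among 183 counted pairs that 132 reactions of the class form, barriers move by 0.6 kcal/mol in the median, gaps by 0.6 kcal/mol, each taken without its sign; in eight of ten pairs the gap moves by 1.2 kcal/mol at most; counted over the 132 pairs whose gap is called in the gas phase: the same order in the conductor-like model of acetonitrile in 114, the other order in none, too close to call in 18; this pair is among those counted.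

With a further pair of the class in view, carry the gap over from the gas phase to the conductor-like model of acetonitrile unchanged and allow 1.2 kcal/mol, which covers eight cases of ten; the barriers themselves move no further in this class: 0.6 kcal/mol in the median against 0.6 kcal/mol; how true the continuum model is lies outside these numbers.

For this pair the gap's move is 1.2 kcal/mol: within the 1.2 kcal/mol that covers eight cases of ten; the dimethoxyboryl member has the lower barrier in the gas phase and in the conductor-like model of acetonitrile alike: the order holds.

How often such an estimate holds was counted on some computed cases of the class; for further cases it may hold less often.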